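The bonds to be made and broken can be read from the reaction `CC(C)/[CH:8]=[S+:1]/[O-:5].C[C:7]#[C:2]C(F)(F)F>>CC(C)[C@@H:8]1[S:1][O:5][C:7](C)=[C:2]1C(F)(F)F`. C8-C2 and O5-C7 are the new bonds. C8-S1 drops to a single bond, and C2-C7, a triple bond on the left, is a double bond on the right. The step drawn here, read from left to right, is a 1,3-dipolar cycloaddition of a sulfine (a thiocarbonyl oxide) to an alkyne. C8 carries the isopropyl group, C7 the methyl group and C2 the trifluoromethyl group. In the product, C8, S1, O5, C7 and C2 are linked in that order into a ring, with C2 joined back to C8. At the saddle point the reacting atoms form a ring of five atoms.

The saddle point and the minima on both sides were optimised at B3LYP-D3(BJ)/def2-SVP in the gas phase; B3LYP/def2-SVP and M06-2X/6-31G(d) enter as single points on those geometries. How high is the barrier at each of the three levels? What does each level give for the whole step? And how far does each single point stand from the geometry's own level? What follows is electronic energy at B3LYP-D3(BJ)/def2-SVP in the gas phase wherever nothing else is named, with each barrier counted from the separated molecules.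

The geometry's own level gives a 5.4 kcal/mol barrier in electronic energy above the separated molecules at B3LYP-D3(BJ)/def2-SVP in the gas phase. On the unchanged structures, the first single point has a 14.5 kcal/mol barrier in electronic energy above the separated molecules at B3LYP/def2-SVP//B3LYP-D3(BJ)/def2-SVP in the gas phase. The second single point, again on those structures, yields an 8.6 kcal/mol barrier in electronic energy above the separated molecules at M06-2X/6-31G(d)//B3LYP-D3(BJ)/def2-SVP in the gas phase.

Now the energy of the whole step, from the two reactants to the product. The geometry's own level gives a reaction energy of -72.4 kcal/mol in electronic energy between the separate, relaxed molecules of the two sides at B3LYP-D3(BJ)/def2-SVP in the gas phase. The first single point comes to a reaction energy of -62.5 kcal/mol in electronic energy between the separate, relaxed molecules of the two sides at B3LYP/def2-SVP//B3LYP-D3(BJ)/def2-SVP in the gas phase. The second single point yields a reaction energy of -76.5 kcal/mol in electronic energy between the separate, relaxed molecules of the two sides at M06-2X/6-31G(d)//B3LYP-D3(BJ)/def2-SVP in the gas phase.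

What remains is the distance of each single point from the geometry's own level, for the barrier. For the first single point, going from B3LYP-D3(BJ)/def2-SVP to B3LYP/def2-SVP//B3LYP-D3(BJ)/def2-SVP, in electronic energy in the gas phase, raises the barrier, counted from the separated molecules, by 9.1 kcal/mol. For the second, going from B3LYP-D3(BJ)/def2-SVP to M06-2X/6-31G(d)//B3LYP-D3(BJ)/def2-SVP, in electronic energy in the gas phase, raises the barrier, counted from the separated molecules, by 3.2 kcal/mol. Outside that comparison, ωB97M-V/def2-TZVP, which benchmarks usually find more accurate, gives this step a barrier of 16.4 kcal/mol and a reaction energy of -59.4 kcal/mol on the same geometries.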